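Which bonds have to be made and which broken in `N[N@@H+:5](/[N:8]=[CH:4]\[C-:3]=O)[CH3:1]>>N[NH:5]/[N:8]=[CH:4]\[C:3](=O)[CH3:1]`?

C1-C3 has to be made and C1-N5 has to be broken. Sorted by what happens to the bonds, this step stands with steps that start from one molecule, from a public data set, recomputed at one level, in which likewise a carbon-carbon bond forms and a carbon-nitrogen bond breaks. Of a structure only the changing bonds, and which of them have an atom in common, decide on membership; 10 non-hydrogen atoms is the largest member's size. The reactant is one open-chain molecule with two formal charges, one positive and one negative, and no net charge. The positive charge stands on N5, which bears four neighbours: the methyl carbon C1, one hydrogen, an amino group and N8. N8 is doubly bonded to C4, and C4 carries one hydrogen and is joined to C3. The negative charge stands on C3, whose only neighbours are C4 and a doubly bonded oxygen. C1 has three hydrogens and N5 as its one heavy neighbour. The two atoms that C1 has to link are separated in the drawing: between N5 and C3 stand N8 and C4. The product is a neutral open-chain molecule with no formal charges, and its new bond is C1-C3. C3 now bears the methyl group, the oxygen and C4, as the carbon of a methyl ketone, and N5 now bears its hydrogen, the amino group and N8.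

The two barriers told here count from the minimum at the reactant end of the path; in this class one molecule passes through the saddle point; all at B3LYP-D3(BJ)/def2-SVP, geometries and harmonic frequencies too, as an ideal gas at 298.15 K and 1 atm. Zero-point energy, thermal enthalpy and entropy all change on the way up; the first two changes, and minus the temperature times the third, make the electronic barrier a free energy of activation. This step has an electronic barrier of 21.1 kcal/mol; in free energy it stands at 19.9 kcal/mol: a correction of -1.2 kcal/mol. In the 135 steps counted for this class the median correction is -1.6 kcal/mol, four in five from -3.1 kcal/mol to -0.2 kcal/mol; this step's correction lies inside that range. With 1.6 kcal/mol taken off, the electronic barrier met the barrier in free energy within 1.5 kcal/mol in at least four of five counted steps; the same serves for a further step of the class. Checked on this step itself: 19.5 kcal/mol from the rule, 19.9 kcal/mol from the calculation, a distance of 0.4 kcal/mol, inside the margin.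

How often such an estimate holds was counted on some computed cases of the class; for further cases it may hold less often.

This step's electronic barrier is better taken from ωB97M-V/def2-TZVP, which on the same geometries gives 29.4 kcal/mol.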